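Question: for the fragmentation `[H]/N=[C:3](\C)[CH2:5][CH:8](C)[NH2:2]>>C[CH:8]=[CH2:5].[H]/N=[C:3](/C)[NH2:2]`, how high is the barrier, how long are C3-N2 and C8-N2 at the transition state, and where between the two sides does that transition state stand?

The forecaster could see the drawn structures, the list of bonds that change, the level of theory and the medium. It could see no energy, no length and no bond order from the calculation.

The drawn structures say this much. In the reactant `[H]/N=[C:3](\C)[CH2:5][CH:8](C)[NH2:2]`, the imine carbon C3 is bonded to the methylene carbon C5, C5 to C8, and C8 carries a methyl group and the amino nitrogen N2. In the products, propene `C[CH:8]=[CH2:5]` and the amidine `[H]/N=[C:3](/C)[NH2:2]`, N2 sits on C3. So C3-N2 forms, C5-C3 breaks, C8-N2 breaks, and C8-C5 rises to a double bond. The four reacting atoms make a ring of four at the saddle point, and no hydrogen changes its place.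

The forecaster pictured N2 as a nucleophile toward the imine carbon. It reasoned that the imine double bond would absorb the incoming density and that delocalisation over the two nitrogens of the amidine would help. It thought that the methyl group on C8 would stabilise positive character arising there. The forecaster held that a four-centre rearrangement should still be costly, because overlap in a four-membered ring should be poor and because the cut carbon-carbon bond would be only partly repaid at the transition state. The forecaster expected a high barrier on that account. For the geometry, the forecaster expected the breaking bond from C8 to N2 to be slightly longer than the forming bond from C3 to N2, since it thought the leaving bond would stretch readily under the attack. The forecaster assumed similar partial orders for the forming and breaking bonds and a nearly symmetric ring, and it therefore expected a central transition state.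

Now the calculation, geometry before energy. The saddle point shows 1.51 Å for C3-N2 and 2.07 Å for C5-C3 and 1.79 Å for C8-N2 at the transition state. For what comes next, the charges are IAO charges and the bond orders are of Wiberg's kind, in the IAO basis, at B3LYP-D3(BJ)/def2-SVP on the data set's geometries. The ring holds a C3-N2 bond order of 0.87 at the transition state, a C5-C3 bond order of 0.40 and a C8-N2 bond order of 0.58. These orders lie further apart, and the ring is less symmetric, than the forecaster assumed. The bond inside the coming propene shows a C8-C5 bond order of 1.22. On how far each bond has come: C3-N2 has made 75% of its change in bond order, and C5-C3 has made 60% of its change in bond order. For the third bond, C8-N2 has made 42% of its change in bond order. Over the ring, on average the three forming and breaking bonds stand at 59% of their change in bond order. The charges are 0.27 e on C3, -0.48 e on C5 and -0.35 e on N2.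

A word on convention is needed for the energies: unless something else is named, an energy here is an electronic energy at B3LYP-D3/TZVP in the gas phase, and a barrier is counted from the reactant as the data set optimised it on its own. The energies are the RGD1 data set's own, at B3LYP-D3/TZVP; the set assigned the saddle point to this reaction with a trained classifier and reports no path followed from it at a DFT level; bond orders and charges are ours, at B3LYP-D3(BJ)/def2-SVP on the data set's geometries. The calculation gives a barrier of 69.6 kcal/mol in electronic energy at B3LYP-D3/TZVP in the gas phase (above the reactant as the data set optimised it on its own). Between the two sides it gives a reaction energy of 10.3 kcal/mol in electronic energy at B3LYP-D3/TZVP in the gas phase (between the molecules of the two sides, each as the data set optimised it on its own). For the back reaction it gives a reverse barrier of 59.3 kcal/mol in electronic energy at B3LYP-D3/TZVP in the gas phase (above the separate products, each as the data set optimised it on its own).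

The verdicts come item by item. On the height: the blind forecast of 45.0 kcal/mol for the barrier in electronic energy at B3LYP-D3/TZVP in the gas phase (above the reactant as the data set optimised it on its own) came out 24.6 kcal/mol too low. On the forming bond: the blind forecast of 1.95 Å for C3-N2 at the transition state came out 0.44 Å too long. On the breaking bond to nitrogen: the forecast of 2.05 Å for C8-N2 came out 0.26 Å too long. On the position: the blind forecast that the transition state would be central holds: the transition state is central.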